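`N[C:4](=O)[CH2:6][CH2:2][OH:9]`

The bonds of this step change in a ring of four atoms at the saddle point: C2, C6, C4 and O9. The reaction as drawn is `N[C:4](=O)[CH2:6][CH2:2][OH:9]>>[CH2:2]=[CH2:6].N[C:4](=O)[OH:9]`. What changes in this step is this: a carbon-oxygen bond forms, a carbon-carbon bond breaks, a carbon-oxygen bond breaks and a carbon-carbon single bond becomes a double bond; the class of this step holds steps that start from one molecule, taken from two public data sets and computed anew, that share one pattern of such changes with it. The sorting looks at the changing bonds and at which of them share an atom, at nothing beyond in the molecule; the members hold up to 10 non-hydrogen atoms. The reactant is one open-chain molecule, a primary amide with a hydroxyl group at the end of its two-carbon chain. Its carbonyl carbon C4 bears a doubly bonded oxygen and an amino group, and its third bond goes to C6, a methylene carbon. C6 is joined to C2, a second methylene carbon, and C2 carries the hydroxyl group, whose oxygen is O9. That oxygen bears one hydrogen. In the reactant, C4 and O9 are unbonded, with C6 and C2 lying between them along the chain. In the step, C4-O9 forms as a new bond. The C6-C4 bond breaks, the C2-O9 bond breaks, and C2-C6 rises to a double bond. The products are two molecules: ethene, whose carbons C2 and C6 each bear two hydrogens, and carbamic acid, where C4 now bears O9 with its hydrogen, next to the carbonyl oxygen and the amino group. Both barriers count from the minimum at the reactant end of the path, at B3LYP-D3(BJ)/def2-SVP in the gas phase, with geometries and harmonic frequencies of that level; in this class one molecule passes through the saddle point. The zero-point energy is the vibrational energy left at absolute zero; the saddle point's share less the starting point's is added to the electronic barrier. A correction of -3.7 kcal/mol leads from this step's barrier of 77.6 kcal/mol in electronic energy to 73.9 kcal/mol with zero-point energy. 325 steps counted for the class: a median correction of -3.1 kcal/mol, four in five between -4.3 kcal/mol and -2.0 kcal/mol; this step's correction lies inside that range. A margin of 1.2 kcal/mol around the electronic barrier less 3.1 kcal/mol took in at least four in five of these steps: keep it for a further step. For this step the median correction gives 74.5 kcal/mol, the computed barrier 73.9 kcal/mol: a gap of 0.6 kcal/mol, inside the margin.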